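The forecaster's first thought was that the alkene should insert itself into a single bond of the ketone. The two reactants are `C[C:8](=O)[CH:9](C)C` and `N/[CH:6]=[CH:7]\O`, and the product is `C[C:8](=O)[CH:7](O)[CH:6](N)[CH:9](C)C`. Read off the drawings, C9-C8 breaks, while C9-C6 forms and C8-C7 forms. The reacting atoms C8, C9, C6 and C7 make a ring of four atoms at the transition state.

The forecaster reasoned that a four-centre swap of a single bond against a double bond has no good orbital match. It reasoned further that an ordinary carbon-carbon bond of the ketone has to be given up, so the barrier should be very high. Some relief was expected from polarity. The forecaster pictured the alkene, with its amino and hydroxy groups, as the electron-rich partner and the acyl carbon as the electrophilic one. In the forecaster's view the amino group would support positive character next to it. The forecaster thought that contacts between the two partners would take a bit off the barrier.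

For the geometry, the forecaster expected the breaking bond of the ketone to be strongly stretched at the transition state. The new bond to the isopropyl carbon should still be long, because the forecaster pictured that carbon as caught between its two partners. From a breaking bond largely gone and one new bond not made, the forecaster concluded that the transition state would be central.

The RGD1 data set reports no path followed from this saddle point at a DFT level; it assigned the saddle point to this reaction with a trained classifier. The saddle point and the energies are the set's: electronic energies at B3LYP-D3/TZVP in the gas phase, each side as the set optimised it, each molecule on its own. Ours, at B3LYP-D3(BJ)/def2-SVP on the set's geometries, are the bond orders (Wiberg, IAO basis) and the IAO charges.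

The geometry comes before the energies. At the isopropyl carbon, the optimised saddle point has C9-C6 measuring 2.54 Å at the transition state. On that distance, the forecast of 2.45 Å for C9-C6 is 0.09 Å shorter than the calculated value and counts as a hit. The bond that the ketone gives up appears with C9-C8 measuring 2.04 Å. The forecast of 2.30 Å for C9-C8 is 0.26 Å longer than the calculated value. The remaining new bond, at the acyl carbon, shows C8-C7 measuring 1.58 Å, together with a C8-C7 bond order of 0.84.

How much of its change has each bond made? The bond orders say that C8-C7 has made 87% of its change in bond order, and C9-C8 has made 48% of its change in bond order. For the bond to the isopropyl carbon, C9-C6 has made 19% of its change in bond order. Across the set, on average the three forming and breaking bonds stand at 51% of their change in bond order. As to where the saddle point sits: the blind forecast that the transition state would be central holds: the saddle point is central.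

Now the energies. The overall change is a -18.2 kcal/mol reaction energy. For the way back the calculation gives a reverse barrier of 63.2 kcal/mol above the product. In the forward direction the result is a barrier above the separate reactants that comes to 45.0 kcal/mol. Against this figure, the blind forecast of 85.0 kcal/mol for the barrier lies 40.0 kcal/mol over the calculated value.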